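`C[N+:3](=[CH2:1])[CH-:10]/[C:2](C)=[C:8](/F)[CH3:6]`

The bonds to be made and broken are H6-C1 and H6-C6, in the reaction as drawn: `C[N+:3](=[CH2:1])[CH-:10]/[C:2](C)=[C:8](/F)[CH3:6]>>C[N:3]([CH3:1])/[CH:10]=[C:2](/C)[C:8](F)=[CH2:6]`. As drawn, from left to right, this step is a [1,6] shift of hydrogen from a methyl group, cis to the dipole on the far carbon of the vinyl group, to the methylene end of a vinyl azomethine ylide, giving an N-methyl-1-aminodiene. In the reactant `[CH2:1]=[N+:3](C)[CH-:10]/[C:2](C)=[C:8](\[CH3:6])F`, N3 carries the formal positive charge, a methyl group and a double bond to the methylene carbon C1. C10 carries the formal negative charge and links N3 to C2. C2 bears a methyl group and a double bond to C8, and C8 bears fluorine and the methyl carbon C6, which holds H6. H6-C6 breaks and H6-C1 forms. N3-C1 drops to a single bond and C8-C2 drops to a single bond. C2-C10 rises to a double bond and C6-C8 rises to a double bond. In the product `[CH2:6]=[C:8](F)/[C:2](C)=[CH:10]\[N:3](C)[CH3:1]`, N3 is neutral and bears C1 as a new methyl group, and C6 is a methylene end. Both barriers are electronic energies in the gas phase, counted from the reactant at its lowest located minimum, on geometries from B3LYP-D3(BJ)/def2-SVP. 7.2 kcal/mol at M06-2X/def2-TZVP, 7.1 kcal/mol at ωB97M-V/def2-TZVP: this step's barrier moves by -0.1 kcal/mol between the two. Among the 127 steps of its class computed alike the median move is -0.6 kcal/mol; between -1.2 kcal/mol and 0.0 kcal/mol lie eight of ten: this step lies inside that span. What carries over to a next step computed alike is the barrier at M06-2X/def2-TZVP plus the class's median, with an allowance of 0.6 kcal/mol, as an estimate of the barrier at ωB97M-V/def2-TZVP: of the steps counted, eight of ten or more bear that out. Left as they are, this step's two barriers are 0.1 kcal/mol apart; with the median added the sum reads 6.6 kcal/mol and misses by 0.5 kcal/mol: within the allowance; for this one step adding the median widens the miss. This step is itself among the 127 steps counted.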